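I start at the bond that turns, the single bond between two aromatic rings. Three molecules carry such a bond, and I take them in turn. Each shows the passage of two joined aromatic rings through a common plane. I use one source for every number here. The origin of the geometries and energies is a neural network potential, OrbMol v2.

Here is compound P: `O=c1c(c[n:7][c:3](-[c:6]2[c:4]([O:2]CC)ccc[cH:5]2)[n:1]1C)C(=O)O`. Its axis, C6-C3, joins a benzene ring to a six-membered ring with two nitrogens. O2 carries an ethyl group, and the far side of the second ring holds a ring carbonyl and a carboxylic acid group. Of the four atoms beside the axis of compound P, N1 bears a methyl group, N7 is bare, C4 bears an ether oxygen and C5 bears a hydrogen.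

Compound Q is next: `c1c(C#N)c(O[c:10]2[c:12](-[c:11]3[n:14](cc[n:15]3)[CH3:8])[cH:13]c(cc2)Cl)ccc1S(=O)(Nc1sccn1)=O`. Here C11-C12 joins a benzene ring to an imidazole ring. The oxygen on C10 leads out to a second benzene ring with a cyano group and a sulfonamide that ends in a thiazole ring. A chlorine sits on the carbon bonded to C13. Around C11-C12 of compound Q, N14 bears a methyl group, N15 is bare, C10 bears an ether oxygen and C13 bears a hydrogen.

Last I draw compound R: `c1([cH:18][c:22](-[c:17]2[n:21]c(NC(c3ccc(S(N4CCCCC4)(=O)=O)cc3)=O)s[c:20]2[O:19]CC)[c:23](cc1)C)C`. Now C17-C22 joins a thiazole ring to a benzene ring. The carbon between the sulfur and N21 carries an amide, which leads to another benzene ring and a piperidine sulfonyl group. A further methyl group sits on the carbon bonded to C18. Of the four atoms beside the axis of compound R, N21 is bare, C20 bears an ether oxygen, C18 bears a hydrogen and C23 bears a methyl group.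

How do the three barriers rank? I walk each molecule up to the top and read what meets what.

I begin with the first drawing. In the flat form of compound P C4 lines up with N7, and C5 with N1. Where C4 of compound P passes N7, the nearest approach is O2···N7 at 2.50 Å. At the top the twist of one ring against the other of compound P comes to 10°; it is about 60° at the outset and about 60° at the finish. Gas-phase electronic energy is meant, measured from the starting form. I find a climb of 19.1 kcal/mol to the saddle point for compound P. A single starting conformer stands behind each barrier. The end of compound P lies at 0.0 kcal/mol against the start, which counts as level.

Now I turn the imidazole ring. At the top N14 of compound Q faces C13 and N15 faces C10. At the top, where N14 of compound Q meets C13, H8···H13 is down to 2.07 Å. At the top the twist of one ring against the other of compound Q comes to 1°; it is about 65° at the outset and about 55° at the finish. Next I note a climb of 9.8 kcal/mol to the saddle point for compound Q. The end of compound Q lies 4.3 kcal/mol above the start.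

Then I turn the benzene ring on the thiazole. Going through the plane brings C20 of compound R past C18 and N21 past C23. Where C20 of compound R passes C18, O19···H18 closes to 2.14 Å at the top. O19-C20 of compound R turns as well on the way. At the outset the angle between the two ring planes of compound R is about 50°, at the top 4°, at the finish about 55°. I write down a 4.6 kcal/mol barrier for compound R. The second minimum of compound R sits 1.3 kcal/mol above the first.

I pause over the limits of these numbers. One saddle point was found for each molecule, and more may exist. I also keep their origin in mind. The potential imitates ωB97M-V in def2-TZVPD. Now I line up all three. From the lowest barrier to the highest the order is compound R, compound Q, compound P. I look back at the groups out past the rings. The molecules differ in more than the groups next to the axis.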